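In `COC(=O)C[C@H:6]1O[CH2:5][CH:9]=[CH:3]1>>COC(=O)C[c:6]1o[cH:5][cH:9][cH:3]1.[H][H]` three bonds have to be made or broken: H6-H5 forms, H6-C6 breaks and C5-H5 breaks. On the left stands a dihydrofuran, a five-membered ring of one oxygen and the four carbons C6, C3, C9 and C5, with a methyl ester attached through a methylene group. On the right stand the furan that carries this side chain and a molecule of dihydrogen. As drawn, from left to right, this step is a loss of dihydrogen from a five-membered ring (a 1,4-elimination across the ring).

H6 departs from C6 and H5 from C5, and these two ring carbons are the two that are bonded to the ring oxygen. The two hydrogens end up bonded to each other. Three further bonds inside the ring change their order. C6-C3 rises to a double bond. C9-C5 rises to a double bond. C3-C9 drops to a single bond. The reactant thus has one ring double bond, between C3 and C9, and the product has two. The ring oxygen stays bonded to C6 and to C5 on both sides of the arrow, and the ring stays closed.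

The two carbons that give up hydrogen are unequal as drawn. Beside H6, C6 bears the ring oxygen, C3 and the methylene group of the side chain. That methylene group leads on to the carbonyl carbon of the methyl ester, so the ester group stands one carbon away from C6. C5 bears no substituent: it has H5, a second hydrogen, the ring oxygen and C9, and the second hydrogen stays on C5 in the product. C3 and C9 each bear one hydrogen on both sides of the arrow. C6 is drawn as a stereocentre with four different groups on it. In the product it has three neighbours, and the stereocentre is gone. The ester group and its methylene link stay as they are from end to end of the step. The drawn structures fix the two ends of the step and say nothing of the path that joins them.

Counted from the minimum at the reactant end of the path, the energies are electronic, at B3LYP-D3(BJ)/def2-SVP in the gas phase; how far a bond has come is measured by the share made of its change in Wiberg bond order from end to end of the path. 50.7 kcal/mol up to the saddle point, +11.7 kcal/mol from end to end of the path. At the saddle point H6-H5 measures 1.06 Å (bond order 0.42), H6-C6 measures 1.52 Å (bond order 0.45) and C5-H5 measures 1.50 Å (bond order 0.47). 48%: so far, on the mean, the three forming and breaking bonds have come at the saddle point; over 128 steps of the class, computed alike, the median is 47%, and the middle eight tenths run from 45% to 55%: this step lies inside that span. Up to a reaction energy of +10.1 kcal/mol, their median, these steps make up the less uphill half, with saddle points at a median of 45%; the other half at 48%: in this class the bonds have come less far at the saddle points of the less uphill steps; this step is of the more uphill half. Three classes, computed alike and ordered by their median reaction energies, each with that median and, behind it, the median of how far the bonds have come at its saddle points: 145 steps of the kind a 1,3-dipolar cycloaddition of an azide to an alkyne: -66.6 kcal/mol, 22%; 174 steps of the kind a 6 pi electrocyclic ring closure: -22.7 kcal/mol, 40%; this step's own class, 128 steps: +10.1 kcal/mol, 47%. On a next step of this step's class allow for 8 points to either side of the class's median: eight of ten or more of its steps lie within that; less far the less uphill that next step is.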